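`C[C:1](=[CH2:7])[C:2](c1cccnc1)=[N+:8]=[N-:4]`

Take the bond C7-N4 in `C[C:1](=[CH2:7])[C:2](c1cccnc1)=[N+:8]=[N-:4]>>C[C:1]1=[C:2](c2cccnc2)[N:8]=[N:4][CH2:7]1`: that one has to be made. The step drawn here, read from left to right, is a 1,5-electrocyclisation of a vinyldiazo compound to a 3H-pyrazole. What has to be broken? Nothing outright; the other changes are changes of bond type. Start with the reactant. C1 carries a methyl group and is double-bonded to the terminal methylene carbon C7. C1 is also joined to C2, and C2 carries a pyridyl ring and the diazo group, with N8 attached to C2 and N4 at the end of the chain. N8 bears the formal plus charge, N4 the formal minus charge. What is new in the product? A five-membered ring of C1, C2, N8, N4 and C7, closed by C7-N4. C7-C1 drops to a single bond, C1-C2 rises to a double bond, and the bond from C2 to its nitrogen is drawn single. C7 is now a ring methylene between C1 and N4, and both formal charges are gone. On geometries from B3LYP-D3(BJ)/def2-SVP throughout: electronic energies in the gas phase, with barriers from the reactant at its lowest located minimum. This step's barrier is 24.7 kcal/mol at B3LYP/def2-SVP and 24.5 kcal/mol at B3LYP-D3(BJ)/def2-SVP: it moves by -0.2 kcal/mol. The median move among 99 steps of its class computed alike is -0.3 kcal/mol; eight of ten are found in the span from -0.7 kcal/mol to 0.0 kcal/mol: this step lies inside that span. A small median move, -0.3 kcal/mol: the allowance is what to mind; the class's median added to the barrier at B3LYP/def2-SVP estimates the barrier at B3LYP-D3(BJ)/def2-SVP for a next step computed alike, 0.4 kcal/mol being the allowance: among the steps counted the allowance covered eight of ten or more. This step itself: 24.7 kcal/mol at B3LYP/def2-SVP against 24.5 kcal/mol at B3LYP-D3(BJ)/def2-SVP, 0.2 kcal/mol apart; with the median added 24.4 kcal/mol, 0.1 kcal/mol apart: within the allowance. This step is itself among the 99 steps counted.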